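On the left of `CC(C)/[CH:7]=[S+:1]/[O-:6].Fc1ccccc1[CH:9]=[CH2:5]>>CC(C)[C@@H:7]1[S:1][O:6][CH2:5][C@@H:9]1c1ccccc1F`, C7 bears an isopropyl group and one hydrogen. C7 is doubly bonded to S1, which carries a formal positive charge and is singly bonded to O6, which carries a formal negative charge. Neither S1 nor O6 bears any further group. In the other molecule, C9 bears one hydrogen and a benzene ring, and the fluorine stands on the ring carbon next to the one bonded to C9. C9 is doubly bonded to C5, a methylene end with two hydrogens and no substituent. As drawn, from left to right, this step is a 1,3-dipolar cycloaddition of a sulfine (a thiocarbonyl oxide) to an alkene.

Two new bonds join the molecules. C7-C9 forms between the carbon bearing the isopropyl group and the carbon bearing the fluorinated ring. O6-C5 forms between the oxygen and the methylene end. Thus the carbon end of the sulfine bonds to the substituted alkene carbon, and its oxygen end bonds to the unsubstituted one. C7-S1 drops to a single bond, and C9-C5 drops to a single bond. S1-O6 is drawn as a single bond on both sides of the arrow, and no bond is drawn as broken. The formal charges on S1 and O6 are absent from the product as drawn, which is a neutral molecule. Its ring runs from C7 through S1, O6, C5 and C9 and back to C7, with sulfur and oxygen as neighbours. O6 is bonded to S1 and C5, and C5 stands between O6 and C9. The isopropyl group remains on C7 and the fluorinated ring remains on C9, so these two substituents sit on adjacent ring atoms. Each of these two carbons keeps one hydrogen and is drawn as a stereocentre. At the saddle point the reacting atoms form a ring of five atoms, and its shape is endo.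

Counted from the complex of the two partners, the energies are electronic, at B3LYP-D3(BJ)/def2-SVP in the gas phase; how far a bond has come is measured by the share made of its change in Wiberg bond order from end to end of the path. The barrier comes to 15.7 kcal/mol, the reaction energy to -29.8 kcal/mol. The saddle point in numbers: C7-C9 2.31 Å (bond order 0.33) and O6-C5 1.99 Å (bond order 0.42). At the saddle point the two forming bonds have come 39% of their way on the mean; its class, 299 steps computed alike, has a median of 37%, with eight of ten from 33% to 39%: this step lies at the upper edge of that span, within a point of its end. Cut in two at their median reaction energy, -30.6 kcal/mol, these steps part so: the more downhill half has its saddle points at a median of 36%, the other half at 38%: in this class the bonds have come less far at the saddle points of the more downhill steps; this step is of the less downhill half. Three classes computed alike, in the order of their median reaction energies, each with that median and with the median of how far the bonds have come at its saddle points: 118 steps of the kind a 1,3-dipolar cycloaddition of a nitrile oxide to an alkyne: -76.2 kcal/mol, 18%; this step's own class, 299 steps: -30.6 kcal/mol, 37%; 509 steps of the kind a Cope rearrangement: -2.0 kcal/mol, 49%. A next step of this step's class has 4 points to allow for around the class's median: eight of ten or more of its steps keep within that; less far the more downhill that next step is. Oxidised sulfur needs a larger basis than def2-SVP. With the geometries unchanged, a better level, ωB97M-V/def2-TZVP, gives this step a barrier of 24.0 kcal/mol and a reaction energy of -23.6 kcal/mol. At ωB97M-V/def2-TZVP the median reaction energy for this step's class would be about -27 kcal/mol in place of -30.6 kcal/mol.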